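`C[C:9](/[CH:6]=[C:1](/c1ccc(Cl)cc1)[CH:7]=[CH2:5])=[C:3]=O`

Which bonds have to be made and broken between C3, C5 and the atoms that link them? You can read that off the reaction as drawn: `C[C:9](/[CH:6]=[C:1](/c1ccc(Cl)cc1)[CH:7]=[CH2:5])=[C:3]=O>>C[C:9]1=[CH:6][C:1](c2ccc(Cl)cc2)=[CH:7][CH2:5][C:3]1=O`. As drawn, from left to right, this step is a six-electron ring closure of a dienylketene to a cyclohexa-2,4-dienone.

Take the reactant from its ketene end. C3 is the ketene carbon: it carries the oxygen by a double bond and has a second double bond to C9. What does C9 bear? A methyl group, and a single bond to C6. C6 is a CH carbon with a double bond to C1. C1 carries the para-chlorophenyl group and has a single bond to C7. C7 is a CH carbon as well, with a double bond to C5, and C5 is the methylene end of the molecule. So you are looking at a chain of six carbons, C3, C9, C6, C1, C7, C5, with the ketene at one end and the methylene at the other.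

Which bond is new? There is one: C3-C5 forms and joins the two ends of that chain. Does anything break outright? No bond does; the other five changes are changes of order. C3-C9 drops to a single bond, C6-C1 drops to a single bond, and C7-C5 drops to a single bond. C9-C6 rises to a double bond, and C1-C7 rises to a double bond.

What do you have in the product, `C[C:9]1=[CH:6][C:1](c2ccc(Cl)cc2)=[CH:7][CH2:5][C:3]1=O`? A ring of six carbon atoms, in which C3 is now a ketone carbon bound to the oxygen, C9 and C5, and C5 is a methylene carbon between C3 and C7. The methyl group stays on C9, the para-chlorophenyl group stays on C1, and every hydrogen stays on the atom that carried it in the reactant.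

Geometries from B3LYP-D3(BJ)/def2-SVP; on them electronic energies in the gas phase, barriers from the minimum at the reactant end of the path. This step's barrier reads 6.4 kcal/mol at B3LYP-D3(BJ)/def2-SVP and 7.3 kcal/mol at B3LYP-D3(BJ)/def2-TZVP, a move by +0.9 kcal/mol. For that change the class's median is +1.0 kcal/mol over 53 steps computed alike; eight of ten lie between +0.9 kcal/mol and +1.2 kcal/mol; this step lies at the lower edge of that span. What to allow for on a next step of this class computed alike: 0.2 kcal/mol around the barrier at B3LYP-D3(BJ)/def2-SVP with the class's median added, as in eight of ten or more of these steps. This step's own sum, 7.4 kcal/mol, misses its barrier at B3LYP-D3(BJ)/def2-TZVP by 0.1 kcal/mol: within the allowance; with nothing added the two barriers lie 0.9 kcal/mol apart; this step is one of the 53 steps counted.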